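Here is the step on the board: `COc1ccccc1[C:4]1=[CH:8][CH2:7][O:1][S@@:5](=O)[CH2:6]1>>COc1ccccc1[C:4]([CH:8]=[CH2:7])=[CH2:6].O=[S:5]=[O:1]`. We begin with the neighbours of the reacting atoms. The ring as drawn has six members: C4, C8, C7, O1, S5 and C6. C4 carries the aryl ring with its methoxy group and is double-bonded to C8. C6 is a methylene group between C4 and the sulfur S5. C7 is a methylene group between C8 and the ring oxygen O1, and S5 carries a second oxygen, drawn double. Reading across the arrow, C6-S5 breaks and C7-O1 breaks. C6-C4 and C8-C7 each rise to a double bond, C4-C8 drops to a single bond, and O1-S5 rises to a double bond. The step drawn here, read from left to right, is a retro-hetero-Diels-Alder loss of sulfur dioxide from a sultine to a diene. In the calculation, the reacting atoms at the transition state form a ring of six atoms, endo in shape.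

How high is the barrier to this? And when we say the barrier, which number do we mean: which kind of energy, counted from where? We fix a convention: energies are given in electronic energy at ωB97M-V/def2-TZVP//B3LYP-D3(BJ)/def2-SVP in the gas phase, unless something else is named, and a barrier is counted from the reactant at its lowest located minimum. For the bare saddle point, the calculation gives a barrier in electronic energy above the reactant at its lowest located minimum at ωB97M-V/def2-TZVP//B3LYP-D3(BJ)/def2-SVP in the gas phase that comes to 24.9 kcal/mol.

Now we walk through the kinds of energy, one at a time. Zero-point energy is the next kind on the board. Going from electronic energy to electronic energy with zero-point energy at B3LYP-D3(BJ)/def2-SVP in the gas phase lowers the barrier, counted from the reactant at its lowest located minimum, by 1.7 kcal/mol. Enthalpy comes next, with a barrier in enthalpy above the reactant at its lowest located minimum at ωB97M-V/def2-TZVP//B3LYP-D3(BJ)/def2-SVP in the gas phase that comes to 23.3 kcal/mol.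

The free energy of activation is the difference in Gibbs free energy between the saddle point and the reactant, the quantity that enters the rate of the step. With the harmonic treatment we reach a barrier in free energy (harmonic, 1 atm) above the reactant at its lowest located minimum at ωB97M-V/def2-TZVP//B3LYP-D3(BJ)/def2-SVP in the gas phase that comes to 23.5 kcal/mol. The treatment of low modes after Grimme brings a barrier in free energy (low modes after Grimme, 1 atm) above the reactant at its lowest located minimum at ωB97M-V/def2-TZVP//B3LYP-D3(BJ)/def2-SVP in the gas phase that comes to 23.3 kcal/mol. The standard state is the last thing to vary. The harmonic treatment then has a barrier in free energy (harmonic, 1 M) above the reactant at its lowest located minimum at ωB97M-V/def2-TZVP//B3LYP-D3(BJ)/def2-SVP in the gas phase that comes to 23.5 kcal/mol. With Grimme's low modes we write down a barrier in free energy (low modes after Grimme, 1 M) above the reactant at its lowest located minimum at ωB97M-V/def2-TZVP//B3LYP-D3(BJ)/def2-SVP in the gas phase that comes to 23.3 kcal/mol.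

Where does the count start? The reactant end of the path offers a starting point of its own, with a barrier in electronic energy above the minimum at the reactant end of the path at ωB97M-V/def2-TZVP//B3LYP-D3(BJ)/def2-SVP in the gas phase that comes to 24.5 kcal/mol.

We close with where the step leads. The step carries a reaction energy in electronic energy between the minima at the two ends of the path at B3LYP-D3(BJ)/def2-SVP in the gas phase that comes to 8.5 kcal/mol. It also carries a reaction energy in electronic energy between the minima at the two ends of the path at ωB97M-V/def2-TZVP//B3LYP-D3(BJ)/def2-SVP in the gas phase that comes to 6.5 kcal/mol.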